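`COC(=O)[N:4]=[N+:7]=[N-:8].NC(=O)[CH:2]=[CH2:3]`

We start with what sits on the reacting atoms. N4 of the azide bears a methoxycarbonyl group, N7 sits in the middle of the chain, and N8 at its end bears nothing. C2 of the alkene bears a primary amide group, and C3 is a bare methylene end. On the board we have `COC(=O)[N:4]=[N+:7]=[N-:8].NC(=O)[CH:2]=[CH2:3]>>COC(=O)[N:4]1[N:7]=[N:8][CH2:3][C@@H:2]1C(N)=O`.

The step drawn here, read from left to right, is a 1,3-dipolar cycloaddition of an azide to an alkene.

We can read the bond changes off the drawing. N4-C2 forms and N8-C3 forms, and a ring of five atoms closes. C2-C3 drops to a single bond, and N4-N7 drops to a single bond.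

What would someone expect from these structures alone? The forecaster reasoned that the methoxycarbonyl group and the amide group would both withdraw electron density. It reasoned that the two partners would be poorly matched. The forecaster expected a barrier above what a matched electron-rich alkene would give. The forecaster expected an exothermic step, with two pi bonds given up for two new single bonds.

Before we write an energy on the board, note that energies are given in electronic energy at ωB97M-V/def2-TZVP//B3LYP-D3(BJ)/def2-SVP in the gas phase and a barrier is counted from the separated molecules, unless something else is named. The calculation places the saddle point at a barrier of 17.3 kcal/mol at ωB97M-V/def2-TZVP//B3LYP-D3(BJ)/def2-SVP in the gas phase, in electronic energy, above the separated molecules. The blind forecast of 22.0 kcal/mol for the barrier in electronic energy above the separated molecules at ωB97M-V/def2-TZVP//B3LYP-D3(BJ)/def2-SVP in the gas phase turned out 4.7 kcal/mol too high.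

Now let us walk through the kinds of energy for this one saddle point, beginning from that bare electronic value. With zero-point energy included, we have a barrier of 18.9 kcal/mol at ωB97M-V/def2-TZVP//B3LYP-D3(BJ)/def2-SVP in the gas phase, in electronic energy with zero-point energy, above the separated molecules. The enthalpy of activation is the enthalpy difference between the saddle point and the separated molecules, which takes in the electronic energy, the zero-point energy, the thermal energy and the pressure-volume term. For this quantity we write down a barrier of 18.1 kcal/mol at ωB97M-V/def2-TZVP//B3LYP-D3(BJ)/def2-SVP in the gas phase, in enthalpy, above the separated molecules. Free energy comes next, and there we find a barrier of 31.4 kcal/mol at ωB97M-V/def2-TZVP//B3LYP-D3(BJ)/def2-SVP in the gas phase, in free energy (harmonic, 1 atm), above the separated molecules. Changing the treatment of the low modes brings us to a barrier of 32.3 kcal/mol at ωB97M-V/def2-TZVP//B3LYP-D3(BJ)/def2-SVP in the gas phase, in free energy (low modes after Grimme, 1 atm), above the separated molecules. Changing the standard state as well, we arrive at a barrier of 30.4 kcal/mol at ωB97M-V/def2-TZVP//B3LYP-D3(BJ)/def2-SVP in the gas phase, in free energy (low modes after Grimme, 1 M), above the separated molecules. The harmonic counterpart is a barrier of 29.5 kcal/mol at ωB97M-V/def2-TZVP//B3LYP-D3(BJ)/def2-SVP in the gas phase, in free energy (harmonic, 1 M), above the separated molecules.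

Now we hold the geometries fixed and change only the method. The barrier in electronic energy above the separated molecules in the gas phase, always with the saddle point and the minima on both sides as optimised at B3LYP-D3(BJ)/def2-SVP, comes to 8.8 kcal/mol at B3LYP-D3(BJ)/def2-SVP, 14.1 kcal/mol at B3LYP/6-31G(d), 9.0 kcal/mol at PBE0-D3(BJ)/def2-SVP, 13.4 kcal/mol at PBE0-D3(BJ)/def2-TZVP and 17.3 kcal/mol at ωB97M-V/def2-TZVP. Let us take each step from the geometry's own level in turn. For the first, going from B3LYP-D3(BJ)/def2-SVP to B3LYP/6-31G(d)//B3LYP-D3(BJ)/def2-SVP, in electronic energy in the gas phase, raises the barrier, counted from the separated molecules, by 5.3 kcal/mol. For the second, going from B3LYP-D3(BJ)/def2-SVP to PBE0-D3(BJ)/def2-SVP//B3LYP-D3(BJ)/def2-SVP, in electronic energy in the gas phase, moves the barrier, counted from the separated molecules, by 0.2 kcal/mol: the two values count as about the same. For the third, going from B3LYP-D3(BJ)/def2-SVP to PBE0-D3(BJ)/def2-TZVP//B3LYP-D3(BJ)/def2-SVP, in electronic energy in the gas phase, raises the barrier, counted from the separated molecules, by 4.6 kcal/mol.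

That leaves the place where the step leads. The path closes with a -28.6 kcal/mol reaction energy at ωB97M-V/def2-TZVP//B3LYP-D3(BJ)/def2-SVP in the gas phase, in electronic energy, between the minima at the two ends of the path. The geometry's own level gives a -25.0 kcal/mol reaction energy at B3LYP-D3(BJ)/def2-SVP in the gas phase, in electronic energy, between the minima at the two ends of the path. The two sides show a -33.7 kcal/mol reaction energy at ωB97M-V/def2-TZVP//B3LYP-D3(BJ)/def2-SVP in the gas phase, in electronic energy, between the separate, relaxed molecules of the two sides. The blind forecast of -25.0 kcal/mol for the reaction energy in electronic energy between the separate, relaxed molecules of the two sides at ωB97M-V/def2-TZVP//B3LYP-D3(BJ)/def2-SVP in the gas phase turned out 8.7 kcal/mol too high.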